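Which bonds change in this step on a five-membered carbon ring, and what barrier does it have?

The reactant `C[C:4](=O)[C@@:7]1(C)[CH:6]=[CH:3][C:2](c2ccc(Cl)cc2)=[CH:9]1` has a ring carbon, C7, that bears a methyl group and an acetyl group, and the acetyl group is attached through its carbonyl carbon, C4. On one side of C7 stands C9, which bears one hydrogen and is joined by a double bond to C2, the ring carbon that bears the para-chlorophenyl group. On the other side of C7 stands C6, which bears one hydrogen and is joined by a double bond to C3, and C3 also bears one hydrogen and closes the ring by its bond to C2. The product is `C[C:4](=O)[C@H:9]1[C:7](C)=[CH:6][CH:3]=[C:2]1c1ccc(Cl)cc1`.

As drawn, from left to right, this step is a [1,5]-sigmatropic shift of an acyl group around a cyclopentadiene ring.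

C7 and C9 are directly bonded in the ring, and that link stays. The bond C4-C7 breaks and the new bond C4-C9 forms, so the carbonyl carbon C4 has C9 as its ring partner in place of C7. Within the ring, C9-C2 drops to a single bond and C3-C6 drops to a single bond, while C7-C6 rises to a double bond and C2-C3 rises to a double bond. The ring keeps its five carbons. The methyl group on C7, the para-chlorophenyl group on C2 and the carbon-oxygen double bond of the acetyl group are the same on both sides as drawn. New in the product is the stereocentre at C9, which now bears the acetyl group and one hydrogen, while C7 now bears the methyl group as its one substituent.

In this class one molecule passes through the saddle point; level, geometries and harmonic frequencies: B3LYP-D3(BJ)/def2-SVP, gas phase; both barriers count from the reactant at its lowest located minimum.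

Zero-point energy is what a molecule's vibrations keep at absolute zero; a barrier takes in its change from starting point to saddle point.

This reaction's barrier: 17.6 kcal/mol in electronic energy, 16.7 kcal/mol with zero-point energy; the correction is -0.9 kcal/mol.

Over 145 counted reactions of the class: a median of -1.0 kcal/mol, -1.5 kcal/mol to -0.8 kcal/mol for four in five.

What to try on a further reaction of the class: take off 1.0 kcal/mol, allow a margin of 0.5 kcal/mol; at least four cases in five stayed inside that.

17.6 kcal/mol less 1.0 kcal/mol leaves 16.6 kcal/mol; computed: 16.7 kcal/mol; the gap, 0.1 kcal/mol, lies inside the margin.

How often such an estimate holds was counted on some computed cases of the class; for further cases it may hold less often.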